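Question: for the step `[CH:2]#[N+:4][NH-:7].Fc1ccccc1C[C:9]#[CH:8]>>Fc1ccccc1C[c:9]1[cH:2][n:4][nH:7][cH:8]1`, what barrier does each of five levels of theory give, and how far do those values differ?

Two bonds have to be made, C2-C9 and N7-C8, and as drawn no bond breaks. C2, N4 and N7 form a chain of three atoms, with a formal positive charge on N4 and a formal negative charge on N7. The chain's two ends, C2 and N7, are the atoms that take up the new bonds. In the other partner, C8 and C9 are the two carbons of the triple bond; C8 bears a hydrogen and C9 bears the fluorobenzyl group. In the product, C2, N4, N7, C8 and C9 make up a ring of five atoms, with the fluorobenzyl group still on C9.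

As drawn, from left to right, this step is a 1,3-dipolar cycloaddition of a nitrile imine to an alkyne.

The calculation locates the saddle point and the minima on both sides at B3LYP-D3(BJ)/def2-SVP in gas phase, and at the saddle point the reacting atoms form a ring of five atoms. Every other level here is a single point on those structures. Three questions stay open. How high is the barrier at the level of the geometry? What does each single point give for this saddle point? How far does each value stand from the first one?

Energies are given in electronic energy at B3LYP-D3(BJ)/def2-SVP in the gas phase and a barrier is counted from the complex of the two partners, unless something else is named. For the optimised structures, the calculation gives a barrier of 10.9 kcal/mol in electronic energy above the complex of the two partners at B3LYP-D3(BJ)/def2-SVP in the gas phase. The first single point yields a barrier of 10.8 kcal/mol in electronic energy above the complex of the two partners at B3LYP/6-31G(d)//B3LYP-D3(BJ)/def2-SVP in the gas phase. Keeping that basis set and changing the functional brings a barrier of 12.2 kcal/mol in electronic energy above the complex of the two partners at M06-2X/6-31G(d)//B3LYP-D3(BJ)/def2-SVP in the gas phase. Keeping that functional on a new basis set, the result is a barrier of 14.2 kcal/mol in electronic energy above the complex of the two partners at M06-2X/def2-TZVP//B3LYP-D3(BJ)/def2-SVP in the gas phase. The last level of the series, with its own functional and basis set, has a barrier of 13.4 kcal/mol in electronic energy above the complex of the two partners at ωB97X-D/6-311+G(d,p)//B3LYP-D3(BJ)/def2-SVP in the gas phase.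

The same minima also carry a reaction energy at each level. The geometry's own level assigns the step a -104.1 kcal/mol reaction energy in electronic energy between the minima at the two ends of the path at B3LYP-D3(BJ)/def2-SVP in the gas phase. The first single point assigns it a -104.3 kcal/mol reaction energy in electronic energy between the minima at the two ends of the path at B3LYP/6-31G(d)//B3LYP-D3(BJ)/def2-SVP in the gas phase. Next in the series comes a -109.8 kcal/mol reaction energy in electronic energy between the minima at the two ends of the path at M06-2X/6-31G(d)//B3LYP-D3(BJ)/def2-SVP in the gas phase. The new basis set brings a -102.7 kcal/mol reaction energy in electronic energy between the minima at the two ends of the path at M06-2X/def2-TZVP//B3LYP-D3(BJ)/def2-SVP in the gas phase. The series closes with a -106.9 kcal/mol reaction energy in electronic energy between the minima at the two ends of the path at ωB97X-D/6-311+G(d,p)//B3LYP-D3(BJ)/def2-SVP in the gas phase.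

Now each single point goes beside the geometry's own level, in the same order, for the barrier. In electronic energy in the gas phase, the change from B3LYP-D3(BJ)/def2-SVP to B3LYP/6-31G(d)//B3LYP-D3(BJ)/def2-SVP moves the barrier, counted from the complex of the two partners, by 0.1 kcal/mol: the two values count as about the same. Next in the series, in electronic energy in the gas phase, the change from B3LYP-D3(BJ)/def2-SVP to M06-2X/6-31G(d)//B3LYP-D3(BJ)/def2-SVP raises the barrier, counted from the complex of the two partners, by 1.3 kcal/mol. With the new basis set, in electronic energy in the gas phase, the change from B3LYP-D3(BJ)/def2-SVP to M06-2X/def2-TZVP//B3LYP-D3(BJ)/def2-SVP raises the barrier, counted from the complex of the two partners, by 3.3 kcal/mol. For the last level of the series, in electronic energy in the gas phase, the change from B3LYP-D3(BJ)/def2-SVP to ωB97X-D/6-311+G(d,p)//B3LYP-D3(BJ)/def2-SVP raises the barrier, counted from the complex of the two partners, by 2.5 kcal/mol.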